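I start with the drawn structures. The substrate is `c1cc(ccc1-[c:6]1[n:1][n:7][c:5]([n:11][n:8]1)C)C(NC[C@@H]([C@@H](O)C=C)O)=O`. The norbornene is `C1[C@H]2CC[C@@H]1[CH:2]=[CH:4]2`. The product is `C1[C@@H]2[C@H:4]3[C@H:2]([C@@:5]4([N:7]=[N:1][C@@:6]3(c3ccc(C(NC[C@@H]([C@H](C=C)O)O)=O)cc3)[N:8]=[N:11]4)C)[C@H]1CC2`.

I read the substrate's ring atom by atom: C6, N1, N7, C5, N11, N8. That is a six-membered ring of two carbons and four nitrogens. C5 carries a methyl group. C6 carries a benzene ring, and that ring carries an amide at its far position. Behind the amide runs a chain with two hydroxyl groups and a terminal vinyl group. The norbornene offers one double bond, C4-C2.

Now the changes. C6-C4 forms. C5-C2 forms. C4-C2 drops to a single bond. In the product C6-N1, C6-N8, N7-C5 and C5-N11 are single bonds. N1-N7 and N11-N8 are double bonds, and they bridge C6 and C5.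

As drawn, the step is a cycloaddition of an alkene to a tetrazine, as far as the bicycle that still holds nitrogen.

What would somebody expect from these structures? The forecaster saw the drawings, the bonds that change, the method and what was asked, and no number. The forecaster reasoned that the substrate's ring would offer a very low empty orbital with large coefficients on its carbons. It reasoned that the norbornene would bring a raised filled orbital. The forecaster expected both to ease the barrier. The forecaster thought that dispersion attraction between the stacked partners would offset the distortion cost. It judged the aryl group mildly withdrawing and the methyl group a weak donor. The forecaster concluded that this ring would be of ordinary reactivity.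

The forecaster expected a strongly exothermic step to have an early transition state. It reasoned that any difference between the two forming bonds would have to come from the ring's substituents. It thought that bonding at C6 would cost more because the aryl group would have to bend out of conjugation there. It reasoned that attack at C5 would let the developing negative charge spread toward the aryl group, which could help stabilize it. C5-C2 should therefore be the shorter forming bond at the saddle point, with C6-C4 the longer one.

Now the calculation. Counting starts at the separated molecules, with gas-phase electronic energy. A neural network potential named OrbMol v2 provided both energies and geometries. The potential stands in for ωB97M-V/def2-TZVPD. Energies and geometries both carry a correction from a small network trained on like steps at the potential's target DFT level.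

I want the height of the barrier now. The calculation returns an activation barrier of 8.3 kcal/mol. The blind guess of 9.0 kcal/mol for the barrier turned out 0.7 kcal/mol too high. One starting conformer stands behind the barrier.

Next I compare the two sides of the step. Here the computation yields an energy of reaction of -29.1 kcal/mol, between the separated, relaxed molecules of both sides. The product has C6-C4 measuring 1.56 Å at the path's product end and C5-C2 measuring 1.55 Å at the end of the path.

Now I turn to the saddle point itself. GFN2-xTB supplied the Wiberg bond orders and the charges. The two new bonds appear as C6-C4 with a bond order of 0.27 in the transition state and C5-C2 with a bond order of 0.30. The alkene bond stands as C4-C2 with a bond order of 1.52. Around C6 I read C6-N1 with a bond order of 1.21 and C6-N8 with a bond order of 1.26. Around C5 I read N7-C5 with a bond order of 1.22 and C5-N11 with a bond order of 1.25. The two nitrogen pairs give N1-N7 with a bond order of 1.56 and N11-N8 with a bond order of 1.51.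

Last come the two distances, one at a time. The optimised saddle point shows a C6-C4 distance of 2.19 Å. The forecast of 2.28 Å for C6-C4 turned out 0.09 Å too long. On the methyl side I find a C5-C2 separation of 2.15 Å at the saddle point. The forecast of 2.20 Å for C5-C2 proved 0.05 Å too long.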